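We begin with `COC(=O)C[C:6]#[N+:2][S-:8].C1C[C:7](=[O:5])CCO1>>COC(=O)C[C:6]1=[N:2][S:8][O:5][C:7]12CCOCC2`, where C6-C7 and S8-O5 have to be made. C7-O5 drops to a single bond. C6-N2, drawn triple on the left, is drawn double on the right. The step drawn here, read from left to right, is a 1,3-dipolar cycloaddition of a nitrile sulfide to a carbonyl group. This way round is one of two ways in which these two partners could add; calculation alone does not settle which way such partners take in an experiment. Partner A is `COC(=O)C[C:6]#[N+:2][S-:8]`, which bears N2, C6 and S8, and partner B is `[O:5]=[C:7]1CCOCC1`, which bears O5 and C7.

Now the surroundings of the reacting atoms. In partner A, a methylene group links C6 to the ester group, and the formal charges lie on N2, positive, and S8, negative. In partner B, C7 is the carbonyl carbon, flanked by two ring methylene groups. The product has a new five-membered ring, and it shares one carbon with the six-membered ring that comes from partner B.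

That leaves us four questions on the board. How far have the new bonds come at the saddle point? Which partner gives electrons? What does it cost to bend each partner into shape? And how high is the climb?

The optimised saddle point has 1.99 Å for C6-C7 and 2.47 Å for S8-O5 at the transition state. Against these stand C6-C7 measuring 1.54 Å at the product end of the path and S8-O5 measuring 1.72 Å. To put the progress in terms of bond orders, we note that the charges are IAO charges and the bond orders are of Wiberg's kind, in the IAO basis, at B3LYP-D3(BJ)/def2-SVP. The new bonds show a C6-C7 bond order of 0.42 at the transition state and an S8-O5 bond order of 0.26, and the two old multiple bonds show a C6-N2 bond order of 2.03 and a C7-O5 bond order of 1.49. C6-C7 stands at 44% of its change in bond order, and S8-O5 stands at 30% of its change in bond order. The two forming bonds have made 37% of their change in bond order on average, and this is an early transition state. Along the path the bonds change in one stage.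

On the electrons, we take the frontier orbitals of the two partners: the gap from the HOMO of partner A to the LUMO of partner B at B3LYP-D3(BJ)/def2-SVP, 5.1 eV, is smaller than the gap from the HOMO of partner B to the LUMO of partner A at B3LYP-D3(BJ)/def2-SVP, 6.2 eV. Next we look at the charges on the atoms that meet. The sulfur end of partner A has S8 with a charge of -0.14 e at the reactant end of the path, beside S8 with a charge of 0.24 e at the transition state. In partner B, we have O5 with a charge of -0.40 e at the reactant end of the path, beside O5 with a charge of -0.47 e at the transition state.

For the energies, the level is B3LYP-D3(BJ)/def2-TZVP//B3LYP-D3(BJ)/def2-SVP in the gas phase, the energies are given in electronic energy and a barrier is counted from the complex of the two partners, unless something else is named. Turning to the cost of bending, the electronic distortion energy of partner B at B3LYP-D3(BJ)/def2-SVP in the gas phase, 14.4 kcal/mol, is smaller than that of partner A, 20.8 kcal/mol. Facing that cost, the calculation finds an electronic interaction energy of -19.8 kcal/mol between the two distorted partners at the transition state at B3LYP-D3(BJ)/def2-SVP in the gas phase. The climb itself comes out as a barrier that comes to 27.5 kcal/mol above the complex of the two partners, in electronic energy at B3LYP-D3(BJ)/def2-TZVP//B3LYP-D3(BJ)/def2-SVP in the gas phase. Where does the step end? The path closes with a reaction energy that comes to -7.9 kcal/mol between the minima at the two ends of the path, in electronic energy at B3LYP-D3(BJ)/def2-TZVP//B3LYP-D3(BJ)/def2-SVP in the gas phase. With the geometries unchanged, a better level, ωB97M-V/def2-TZVP, gives this step a reaction energy of -18.6 kcal/mol.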